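`C[C:4](=[O:1])[O:8][C@H:5](C#N)[CH3:7]>>C[C:4]([OH:1])=[O:8].N#C[CH:5]=[CH2:7]`

`CN(C)C(=O)[C@H:5]([O:8][C:4](C)=[O:1])[CH3:7]>>C[C:4]([OH:1])=[O:8].CN(C)C(=O)[CH:5]=[CH2:7]`

One class holds both reactions shown: taken from left to right as drawn, either one is an ester pyrolysis (syn elimination of an acid from a carboxylic or carbonic ester).

What stays the same in both reactions: the reacting core, with the same labels. The left-hand side is one molecule, an acetate ester: carbonyl oxygen O1 sits on C4, ester oxygen O8 joins C4 to C5, and C5 carries the methyl carbon C7, which bears H7. The right-hand side is two separate molecules: acetic acid, common to both reactions, and an alkene whose double bond joins C5 and C7.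

The right-hand side has a new bond H7-O1, and C7-C5 rises to a double bond. H7-C7 breaks and C5-O8 breaks. Inside the acid, O8-C4 rises to a double bond and C4-O1 drops to a single bond, so O1 is now the hydroxyl oxygen and O8 the carbonyl oxygen.

The one changed group is the substituent on C5: a cyano group in the 1-cyanoethyl member, a dimethylcarbamoyl group in the 1-(dimethylcarbamoyl)ethyl member. On the left-hand side it sits directly on C5, an atom whose bonds change, with O8 and C7 as neighbours on that same carbon. On the right-hand side it is still on C5, now an alkene carbon.

Only the kind of energy changes; level and medium stay B3LYP-D3(BJ)/def2-SVP and the gas phase; both reaction energies are defined alike: the difference between the separate, relaxed molecules of the two sides, with the left-hand side subtracted; structures are not part of the comparison: reactants and products are those of B3LYP-D3(BJ)/def2-SVP, and so are the harmonic frequencies; lower means further towards the negative; at 1.0 kcal/mol or less apart, two reaction energies are too close to call; in the zero-point-corrected energy each molecule's electronic energy is raised by the zero-point energy of its harmonic vibrations.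

Taken in electronic energy, the reaction energy is 16.8 kcal/mol in the 1-cyanoethyl member's case and 21.1 kcal/mol in the 1-(dimethylcarbamoyl)ethyl member's, so that the 1-cyanoethyl member lies 4.3 kcal/mol lower.

In the zero-point-corrected energy, 14.3 kcal/mol is computed as the reaction energy of the 1-cyanoethyl member, 18.5 kcal/mol as that of the 1-(dimethylcarbamoyl)ethyl member, so that the 1-cyanoethyl member lies 4.2 kcal/mol lower.

Subtracting the 1-cyanoethyl member's reaction energy from the 1-(dimethylcarbamoyl)ethyl member's gives the energy of a formal exchange: the 1-(dimethylcarbamoyl)ethyl member's reaction forwards, the 1-cyanoethyl member's backwards.

On going from electronic energy to the zero-point-corrected energy the reaction energy of the 1-cyanoethyl member shifts by -2.5 kcal/mol, the one of the 1-(dimethylcarbamoyl)ethyl member by -2.6 kcal/mol; the difference reads +4.3 kcal/mol in electronic energy and +4.2 kcal/mol in the zero-point-corrected energy and so changes by 0.1 kcal/mol.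

For 156 pairs from 168 reactions of the class, one reaction energy shifts by 3.0 kcal/mol and a pair's difference by 0.2 kcal/mol (median sizes); in eight pairs out of ten the difference changes by 0.4 kcal/mol at most; 87 pairs can be ranked in electronic energy, and in the zero-point-corrected energy the ranking is unchanged in 84, reversed in none and lost, as too close, in 3; that count includes this pair.

Given a further pair from this class, estimate the difference in the zero-point-corrected energy by the one in electronic energy; eight times out of ten the two lie within 0.4 kcal/mol; the ranking is kept in 84 of 87 ranked pairs; one reaction energy alone shifts by 3.0 kcal/mol in the median, at least double the 0.2 kcal/mol of a difference; the 0.4 kcal/mol reflects how the differences scatter, not how accurate the harmonic treatment is.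

This pair: a change of 0.1 kcal/mol in the difference, within the 0.4 kcal/mol that covers eight pairs in ten; the 1-cyanoethyl member stays the lower member, in electronic energy and in the zero-point-corrected energy.

How often such an estimate holds was counted on some computed cases of the class; for further cases it may hold less often.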